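Question: for the ring closure `CC(=O)[C:7]#[N+:4][O-:5].FC(F)(F)C(F)(F)[CH:3]=[CH2:9]>>CC(=O)[C:7]1=[N:4][O:5][C@@H:3](C(F)(F)C(F)(F)F)[CH2:9]1`, what would a reader of the bare structures predict for the barrier, for the two forming bonds and for the place of the transition state, and what does the calculation return for each?

On seeing the structures, the forecaster thought of a cycloaddition in which a three-atom unit meets a two-atom unit. As drawn, C7, N4 and O5 stand in a row in one molecule, with an acetyl group on C7. C3 and C9 are the two alkene carbons of the other molecule, with the perfluorinated chain on C3 and two hydrogens on C9. C7-C9 forms and O5-C3 forms, so a five-membered ring of C7, N4, O5, C3 and C9 appears in `CC(=O)C1=NO[C@@H](C(F)(F)C(F)(F)F)C1`.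

The forecaster reasoned that the acetyl group would pull electron density out of the three-atom unit. It reasoned that the fluorinated chain would do likewise to the alkene by induction. Both molecules were thought to be electron-poor, and this pairing was expected to slow the reaction and to raise the barrier somewhat. Against that, the forecaster argued that cycloadditions of this kind should have low barriers, because to the forecaster no bond is fully broken and the three-atom unit should be ready to bend. The barrier guessed from these two considerations was a compromise that should lie between them.

On the geometry, the forecaster judged the carbon-carbon contact to be the stronger interaction of the two. The new carbon-carbon distance was therefore expected to be the shorter one at the saddle point, and the carbon-oxygen distance was expected to be noticeably longer. The forecaster reasoned that both contacts would still be long and that both molecules would be only slightly distorted there. The transition state was thus expected to lie early on a path that should release energy.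

Now to the calculation, beginning with names: partner A is `CC(=O)[C:7]#[N+:4][O-:5]`, which bears N4, O5 and C7, and partner B is `[CH2:9]=[CH:3]C(F)(F)C(F)(F)F`, which bears C3 and C9. The reacting atoms form a ring of five atoms at the saddle point, and along the path the bonds change in one stage. The geometry comes before any energy. The optimised saddle point has C7-C9 at 2.17 Å at the transition state, against C7-C9 at 1.50 Å at the product end of the path. Concerning this carbon-carbon contact, the blind forecast of 2.15 Å for C7-C9 at the transition state came out 0.02 Å too short, which counts as a hit. The other new contact is found as O5-C3 at 2.49 Å, and the path ends with O5-C3 at 1.45 Å at the product end of the path. The blind forecast of 2.45 Å for O5-C3 at the transition state came out 0.04 Å too short, which counts as a hit.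

Distances say where the atoms are; how much bonding there is between them is a separate question. For what follows, the bond orders are of Wiberg's kind, in the IAO basis and the charges are IAO charges, at B3LYP-D3(BJ)/def2-SVP. In these terms the bond order of C7-C9 at the transition state, 0.28, is larger than that of O5-C3, 0.17. The bonds already present in the two molecules have also responded: the computed structure shows a bond order of 2.05 for C7-N4 at the transition state, a bond order of 1.69 for C9-C3 and a bond order of 1.48 for N4-O5. For the two new bonds, C7-C9 has covered 28% of the way to its product bond order, and O5-C3 has covered 18% of the way to its product bond order. Over the pair, on average the two forming bonds stand at 23% of their change in bond order. As to the place of the saddle point on the path, the blind forecast that the transition state would be early holds: the transition state is early.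

What does it cost to reach this geometry? A word on conventions is needed here: energies are given in electronic energy with zero-point energy at ωB97M-V/def2-TZVP//B3LYP-D3(BJ)/def2-SVP in the gas phase, unless something else is named, and a barrier is counted from the separated molecules. Splitting the electronic barrier into its parts, the analysis charges 15.1 kcal/mol of electronic energy to distort partner A into its transition-state shape at B3LYP-D3(BJ)/def2-SVP in the gas phase. The alkene side needs 3.2 kcal/mol of electronic energy to distort partner B into its transition-state shape at B3LYP-D3(BJ)/def2-SVP in the gas phase. Set beside these two costs is an electronic interaction energy of -14.0 kcal/mol between the two distorted partners at the transition state at B3LYP-D3(BJ)/def2-SVP in the gas phase. The frontier orbitals can be asked which way the partners talk to each other, and the gap from the HOMO of partner B to the LUMO of partner A at B3LYP-D3(BJ)/def2-SVP, 6.2 eV, is smaller than the gap from the HOMO of partner A to the LUMO of partner B at B3LYP-D3(BJ)/def2-SVP, 6.6 eV. The transfer of charge between them at the saddle point is a net charge of -0.01 e on partner A at the transition state and a net charge of 0.01 e on partner B at the transition state.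

The whole step ends with a reaction energy in electronic energy with zero-point energy between the separate, relaxed molecules of the two sides at ωB97M-V/def2-TZVP//B3LYP-D3(BJ)/def2-SVP in the gas phase that comes to -49.7 kcal/mol. The geometry level by itself yields a barrier in electronic energy above the separated molecules at B3LYP-D3(BJ)/def2-SVP in the gas phase that comes to 4.2 kcal/mol. The answer to the question of height is a barrier in electronic energy with zero-point energy above the separated molecules at ωB97M-V/def2-TZVP//B3LYP-D3(BJ)/def2-SVP in the gas phase that comes to 9.6 kcal/mol. On that height, the blind forecast of 13.0 kcal/mol for the barrier in electronic energy with zero-point energy above the separated molecules at ωB97M-V/def2-TZVP//B3LYP-D3(BJ)/def2-SVP in the gas phase came out 3.4 kcal/mol too high.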